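In `[CH:9]#[N+:5][NH-:4].C[Si](C)(C)C[C:6]#[CH:8]>>C[Si](C)(C)C[c:6]1[nH:4][n:5][cH:9][cH:8]1`, which bonds have to be made and broken, starting from C9-C8 and N4-C6, and how high is the barrier?

The step drawn here, read from left to right, is a 1,3-dipolar cycloaddition of a nitrile imine to an alkyne. Take the two molecules in turn. The nitrile imine `[CH:9]#[N+:5][NH-:4]` is a chain of three heavy atoms: C9 carries one hydrogen and a triple bond to N5, N5 bears the positive charge, and N4 carries one hydrogen and the negative charge. The alkyne `[CH:8]#[C:6]C[Si](C)(C)C` has its triple bond between C8 and C6. C8 is the terminal carbon with its hydrogen, and C6 carries a methylene group, which in turn carries the trimethylsilyl group. Two bonds form: C9-C8 joins the carbon end of the nitrile imine to the hydrogen-bearing alkyne carbon, and N4-C6 joins its nitrogen end to the substituted alkyne carbon. No bond breaks outright: C9-N5 drops to a double bond, and C8-C6 drops to a double bond. The product `C[Si](C)(C)C[c:6]1[cH:8][cH:9][n:5][nH:4]1` is a five-membered ring of N4, N5, C9, C8 and C6 with both formal charges gone; N4 bears a hydrogen, C6 bears the trimethylsilylmethyl group, and C8 and C9 each bear one hydrogen.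

Both barriers are electronic energies in the gas phase, counted from the separated molecules, on geometries from B3LYP-D3(BJ)/def2-SVP. The barrier of this step: 12.5 kcal/mol at B3LYP/def2-SVP; 6.2 kcal/mol at B3LYP-D3(BJ)/def2-SVP; the move, -6.3 kcal/mol. Its class, 112 steps computed alike, has a median of -6.0 kcal/mol for that change, with eight of ten from -7.6 kcal/mol to -4.8 kcal/mol: this step lies inside that span. An estimate for a next step of the class computed alike: its barrier at B3LYP/def2-SVP and the class's median on top, 1.6 kcal/mol either way, for the barrier at B3LYP-D3(BJ)/def2-SVP; eight of ten or more of the counted steps bear that out. This step's own barriers, 12.5 kcal/mol at B3LYP/def2-SVP and 6.2 kcal/mol at B3LYP-D3(BJ)/def2-SVP, differ by 6.3 kcal/mol; the sum with the median, 6.5 kcal/mol, is 0.3 kcal/mol off, within the allowance. This step is itself among the 112 steps counted.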